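Six atoms make up the ring in which the bonds change, and the reaction as drawn shows them: `Cl[C:3]([CH:8]=[CH2:4])=[CH2:9].O=[N+]([O-])/[CH:6]=[CH:7]/C(F)(F)F>>O=[N+]([O-])[C@H:6]1[CH2:4][CH:8]=[C:3](Cl)[CH2:9][C@@H:7]1C(F)(F)F`

Which atoms come from which molecule? C4, C8, C3 and C9 are the four-carbon chain of the first molecule, which carries chlorine on C3. C6 and C7 are the two alkene carbons of the second molecule, with the nitro group on C6 and the trifluoromethyl group on C7.

Which bonds must change? Two bonds form: C4-C6 and C9-C7. C4-C8, C3-C9 and C6-C7 each drop to a single bond, and C8-C3 rises to a double bond.

What does the product look like? Its six-membered ring runs through C6, C4, C8, C3, C9 and C7 in that order, and its one double bond lies between C8 and C3, with chlorine still on C3.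

What kind of step is this? The step drawn here, read from left to right, is a Diels-Alder reaction. The transition state is endo, with the nitro group as the reference group.

How high is the barrier of this saddle point, and what exactly does that number mean? What follows is electronic energy at ωB97M-V/def2-TZVP on geometries from B3LYP-D3(BJ)/def2-SVP in the gas phase, with each barrier counted from the separated molecules, wherever nothing else is named. The calculation arrives at a 12.7 kcal/mol barrier at ωB97M-V/def2-TZVP//B3LYP-D3(BJ)/def2-SVP in the gas phase, in electronic energy, above the separated molecules.

Does that figure stay the same when only the method changes and the geometries stay untouched? With the saddle point and the minima on both sides kept as optimised at B3LYP-D3(BJ)/def2-SVP, the barrier in electronic energy above the separated molecules in the gas phase comes to 5.1 kcal/mol at B3LYP-D3(BJ)/def2-SVP, 8.6 kcal/mol at M06-2X/6-311+G(d,p), 7.0 kcal/mol at M06-2X/6-31G(d), 8.0 kcal/mol at PBE0-D3(BJ)/def2-TZVP and 12.7 kcal/mol at ωB97M-V/def2-TZVP.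

How large are the shifts against the method that supplied the geometries? First, set against B3LYP-D3(BJ)/def2-SVP, M06-2X/6-31G(d)//B3LYP-D3(BJ)/def2-SVP raises the barrier, counted from the separated molecules, by 1.9 kcal/mol; both barriers are in electronic energy in the gas phase. Next, set against B3LYP-D3(BJ)/def2-SVP, M06-2X/6-311+G(d,p)//B3LYP-D3(BJ)/def2-SVP raises the barrier, counted from the separated molecules, by 3.5 kcal/mol; both barriers are in electronic energy in the gas phase. Finally, set against B3LYP-D3(BJ)/def2-SVP, PBE0-D3(BJ)/def2-TZVP//B3LYP-D3(BJ)/def2-SVP raises the barrier, counted from the separated molecules, by 2.9 kcal/mol; both barriers are in electronic energy in the gas phase.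

Where does the step lead once the ring has closed? The step has a reaction energy of -51.9 kcal/mol at ωB97M-V/def2-TZVP//B3LYP-D3(BJ)/def2-SVP in the gas phase, in electronic energy, between the minima at the two ends of the path. It also has a reaction energy of -50.4 kcal/mol at B3LYP-D3(BJ)/def2-SVP in the gas phase, in electronic energy, between the minima at the two ends of the path.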